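The question is which bonds change, and between which atoms, when this one molecule comes apart in a single step. In `N#[C:3][CH2:1][C@H:5](N)[O:7]O` the cyano carbon C3 sits on the methylene carbon C1, and C1 is joined to the stereocentre C5, which bears an amino group, one hydrogen and a hydroperoxy group attached through O7. The step as drawn is `N#[C:3][CH2:1][C@H:5](N)[O:7]O>>N[CH:5]=[CH2:1].N#[C:3][O:7]O`. A class here gathers steps in which the same bonds change; in this step a carbon-oxygen bond forms, a carbon-carbon bond breaks, a carbon-oxygen bond breaks and a carbon-carbon single bond becomes a double bond; its fellow members are steps that start from one molecule, from two public data sets, recomputed here. For the class it counts which bonds change and which of them share an atom, nothing else in the molecule; no member has more than 10 non-hydrogen atoms.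

One reactant gives two products, with two bonds breaking and one forming. C1-C3 breaks, which parts the cyano carbon from the methylene carbon. C5-O7 breaks, which parts the hydroperoxy group from the stereocentre. O7-C3 forms, joining the oxygen that was bound to C5 to the cyano carbon. C5-C1 rises to a double bond. At the saddle point the reacting atoms C1, C3, C5 and O7 form a ring of four atoms. In the product `[CH2:1]=[CH:5]N`, C5 bears the amino group, one hydrogen and the new double bond to C1, and it is a stereocentre no longer. In the product `N#[C:3][O:7]O`, C3 bears its nitrogen and the new bond to O7.

In this class one molecule passes through the saddle point; its barriers here are measured from the minimum at the reactant end of the path, at B3LYP-D3(BJ)/def2-SVP, gas phase, on that level's own geometries and harmonic frequencies. At absolute zero the vibrations still hold energy, the zero-point energy; its change up to the saddle point corrects the electronic barrier. In electronic energy the barrier is 60.7 kcal/mol, with zero-point energy 58.5 kcal/mol: this step's correction comes to -2.2 kcal/mol. 325 of this class's steps give a median correction of -3.1 kcal/mol; their middle four fifths span -4.3 kcal/mol to -2.0 kcal/mol; the step told here lies inside that range. With only the electronic barrier of a further step in hand: take off 3.1 kcal/mol, keep 1.2 kcal/mol as margin; at least four of five counted steps lay inside. Applied here the rule yields 57.6 kcal/mol, the calculation 58.5 kcal/mol; that leaves 0.9 kcal/mol, which is inside the margin.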